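Notes to self on the rearrangement of `C=COCC(=C)OCC` to `C=C(CCC=O)OCC`, forecast against calculation.

What the forecaster could see: the two drawn structures, the list of bonds that change, the level and the medium. What it could not see: any energy, any length, any bond order. Everything it said had to come from the drawing alone.

The drawing itself, with labels: `CCO[C:7]([CH2:3][O:2][CH:1]=[CH2:5])=[CH2:6]>>CCO[C:7](=[CH2:3])[CH2:6][CH2:5][CH:1]=[O:2]`. The chain runs C5, C1, O2, C3, C7, C6. C5 and C6 are the two methylene ends. C7 carries the ethoxy group and lies between C3 and C6. C5-C6 forms and O2-C3 breaks. C1-O2 rises to a double bond, which gives the aldehyde. C3-C7 rises to a double bond as well. C5-C1 drops to a single bond, and C7-C6 drops to a single bond. The reacting atoms close a ring of six atoms at the saddle point, and its shape is a chair.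

Now the reasoning I want to remember. The forecaster reasoned that the ethoxy group on C7 would steady positive charge growing on the allyl part as O2-C3 stretches, which is probably mistaken, since such charge sits on the ends of an allyl unit and a donor on the middle carbon cannot share it by resonance. It thought that the vinyl oxygen part would take on enolate-like character in turn. From that polarisation it expected both partial bonds to be stretched beyond those of the unsubstituted parent. It also expected the barrier to come out below the parent's. On the look of the saddle point, the forecaster reasoned that trading a carbon-carbon double bond for a carbon-oxygen double bond should release energy. That release should push the saddle point toward the reactant side, the forecaster thought. For this class of reaction it nevertheless judged that a central description would be the better one. Central was what it committed to.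

On to the computed geometry, starting with the bond being made. The optimised saddle point has C5-C6 at 2.40 Å at the transition state, against C5-C6 at 1.54 Å at the product end of the path. On this distance, the blind forecast of 2.30 Å for C5-C6 at the transition state was 0.10 Å too short, which counts as a hit. Then the bond being given up. It starts with O2-C3 at 1.43 Å at the reactant end of the path, and the saddle point shows O2-C3 at 1.91 Å at the transition state. The forecast of 1.95 Å for O2-C3 was 0.04 Å too long, which counts as a hit. The structure is a proper saddle point with a single imaginary frequency of 457i cm-1. Within that mode, C5-C6 makes up 43% of the stretching of the two forming and breaking bonds in the imaginary mode, and O2-C3 makes up 57% of the stretching of the two forming and breaking bonds in the imaginary mode.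

Next question: how far has each bond come? A convention is needed here: the bond orders are of Wiberg's kind, in the IAO basis and the charges are IAO charges, at B3LYP-D3(BJ)/def2-SVP. The calculation finds a bond order of 0.28 for C5-C6 at the transition state and a bond order of 0.46 for O2-C3. Around the rest of the ring there are a bond order of 1.35 for C1-O2, a bond order of 1.31 for C3-C7 and a bond order of 1.56 for C5-C1. The sixth ring bond comes with a bond order of 1.49 for C7-C6. Expressed as progress, C5-C6 has made 29% of its change in bond order, while O2-C3 has made 51% of its change in bond order. For the pair, the two forming and breaking bonds have made 40% of their change in bond order on average. Concerning where the saddle point lies, the blind forecast that the transition state would be central does not hold: the transition state is early.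

Energies come at the end. Convention for these notes: energies are given in electronic energy at ωB97M-V/def2-TZVP//B3LYP-D3(BJ)/def2-SVP in the gas phase, unless something else is named, and a barrier is counted from the reactant at its lowest located minimum. For the whole change from one side to the other, the computed value is a reaction energy of -18.9 kcal/mol in electronic energy between the separate, relaxed molecules of the two sides at ωB97M-V/def2-TZVP//B3LYP-D3(BJ)/def2-SVP in the gas phase. I also checked the medium on the barrier. In the polar case, going from the gas phase to a conductor-like polarizable continuum model of acetonitrile at B3LYP-D3(BJ)/def2-SVP, in electronic energy, lowers the barrier, counted from the reactant at its lowest located minimum, by 1.1 kcal/mol. In the nonpolar case, going from the gas phase to a conductor-like polarizable continuum model of toluene at B3LYP-D3(BJ)/def2-SVP, in electronic energy, moves the barrier, counted from the reactant at its lowest located minimum, by 0.6 kcal/mol, which counts as about the same. The functional and the basis set are worth writing down too: with the saddle point and the minima on both sides kept as optimised at B3LYP-D3(BJ)/def2-SVP, the barrier in electronic energy above the reactant at its lowest located minimum in the gas phase comes to 31.4 kcal/mol at B3LYP-D3(BJ)/def2-SVP, 30.7 kcal/mol at B3LYP-D3(BJ)/def2-TZVP, 38.7 kcal/mol at ωB97X-D/def2-SVP, 38.0 kcal/mol at ωB97X-D/def2-TZVP and 37.9 kcal/mol at ωB97M-V/def2-TZVP. As for the height of the climb, the blind forecast of 26.0 kcal/mol for the barrier in electronic energy above the reactant at its lowest located minimum at ωB97M-V/def2-TZVP//B3LYP-D3(BJ)/def2-SVP in the gas phase was 11.9 kcal/mol too low.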